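Which groups sit on or next to the reacting atoms? The step as drawn is `CC(C)O[C:9]1=[CH:8][C@H:4]2[CH2:10][CH2:7][C@@H:2]1[C:11](C#N)=[C:1]2C#N>>CC(C)O[c:9]1[cH:8][cH:4][c:1](C#N)[c:11](C#N)[cH:2]1.[CH2:10]=[CH2:7]`. Three substituents can be read off. An isopropoxy group sits on C9 through its oxygen, and one cyano group each sits on C1 and on C11. The remaining reacting carbons carry hydrogen alone: one each on C2, C4 and C8, two each on C7 and C10.

What are the molecules? The reactant, `CC(C)O[C:9]1=[CH:8][C@H:4]2[CH2:10][CH2:7][C@@H:2]1[C:11](C#N)=[C:1]2C#N`, has two bridgehead carbons, C2 and C4, joined by three bridges of two carbons each: C9 and C8, C11 and C1, C7 and C10. The first two bridges are drawn with double bonds, and the third is saturated. The products are `CC(C)Oc1ccc(C#N)c(C#N)c1`, a benzene ring with an isopropoxy group and two cyano groups, and ethene, `C=C`. The step drawn here, read from left to right, is a retro-Diels-Alder loss of an alkene from a bicyclooctadiene to an arene.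

What stands next to the bridgeheads? C2 is bonded to C9, the carbon with the isopropoxy group, and to C11, which has a cyano group. C4 is bonded to C8, which has its hydrogen, and to C1, which has the other cyano group. The two cyano groups thus stand on neighbouring carbons, each one bond from a bridgehead. The isopropoxy group stands one bond from C2, and the two bridgeheads differ in that neighbour.

Which bonds change? Two bonds break: C4-C10 and C2-C7. No new bond joins atoms that were apart. C7-C10 rises to a double bond, and the two methylene carbons leave as ethene. C4-C8, C4-C1, C9-C2 and C2-C11, single as drawn in the reactant, gain double-bond character. C8-C9 and C11-C1, double as drawn, become ring bonds of the arene.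

Does any substituent leave? The isopropoxy group stays on C9 and the cyano groups stay on C1 and C11, while C2, C4 and C8 each keep their hydrogen.

Where between these two ends does the saddle point lie, and where does that place this step among its like?

Counted from the minimum at the reactant end of the path, the energies are electronic, at B3LYP-D3(BJ)/def2-SVP in the gas phase; how far a bond has come is measured by the share made of its change in Wiberg bond order from end to end of the path. The barrier comes to 31.5 kcal/mol, the reaction energy to -0.4 kcal/mol. The saddle point has C4-C10 at 2.15 Å (bond order 0.44) and C2-C7 at 2.08 Å (bond order 0.48).

There the two breaking bonds have come 52% of their way on the mean; in its class, 43 steps computed alike, the median is 50% and eight of ten lie between 49% and 50%: this step lies over the upper end of that span. Of these steps the half with a reaction energy of -10.3 kcal/mol or under has its saddle points at a median of 49%, the other half at 50%: within a point of each other: in this class the two halves do not part; this step is of the less downhill half. The 87 classes computed alike, cut in three by their median reaction energies: in the most downhill third (-107.9 kcal/mol to -31.5 kcal/mol) the classes' saddle points lie at a median of 27%, in the middle third at 39%, in the third at the uphill end (-9.5 kcal/mol to +39.7 kcal/mol) at 51%; this step's class, at -10.3 kcal/mol, is of the middle third; for related steps textbooks know this direction, the more downhill the earlier the saddle point, as the Hammond postulate. In this step's class the bonds have come within one point of the class's median in eight of ten or more of the steps: so much to allow for on a next step of the class. On the same geometries the more reliable ωB97M-V/def2-TZVP gives this step a barrier of 37.6 kcal/mol and a reaction energy of +3.4 kcal/mol. In electronic energy the step is therefore uphill, not downhill. At ωB97M-V/def2-TZVP the median reaction energy for this step's class would be about -5 kcal/mol in place of -10.3 kcal/mol.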